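`CO[C:10]1=[C:11](C)[CH2:4][CH:7]=[CH:1][CH2:3]1`

Which groups stand beside the reacting atoms? The ring carbon C3 carries H3 and C4 carries H4. C3 is joined to C10, which bears the methoxy group, and C4 is joined to C11, which bears the methyl group. Their other neighbours, C1 and C7, carry only hydrogen. The step as drawn is `CO[C:10]1=[C:11](C)[CH2:4][CH:7]=[CH:1][CH2:3]1>>CO[c:10]1[c:11](C)[cH:4][cH:7][cH:1][cH:3]1.[H][H]`. H4-H3 forms; C3-H3 and C4-H4 break. The step drawn here, read from left to right, is a loss of dihydrogen from a cyclohexa-1,4-diene to an arene.

What should the step cost? The forecaster reasoned that both hydrogens leave in one event. It argued that two bonds, C3-H3 and C4-H4, would have to stretch before the gain from the arene could be felt, and it mistook them for strong ones, though both are doubly allylic and so weak for C-H bonds. It also reasoned that H4-H3 would have to form between hydrogens that start far apart across the ring. The methoxy and methyl groups were expected to lower the barrier marginally, since neither stood on a carbon that loses hydrogen. The forecaster expected the reaction to be only modestly downhill. It reasoned that trading two bonds to carbon for one between the hydrogens would pay back part of the gain from the arene.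

How high is the climb? The level is ωB97M-V/def2-TZVP//B3LYP-D3(BJ)/def2-SVP in the gas phase and the energies are given in electronic energy, unless something else is named; a barrier is counted from the reactant at its lowest located minimum. The saddle point stands at a barrier of 51.4 kcal/mol in electronic energy above the reactant at its lowest located minimum at ωB97M-V/def2-TZVP//B3LYP-D3(BJ)/def2-SVP in the gas phase. The blind forecast of 42.0 kcal/mol for the barrier in electronic energy above the reactant at its lowest located minimum at ωB97M-V/def2-TZVP//B3LYP-D3(BJ)/def2-SVP in the gas phase was 9.4 kcal/mol too low.

What becomes of that number in other kinds of energy? Zero-point energy brings a barrier of 46.7 kcal/mol in electronic energy with zero-point energy above the reactant at its lowest located minimum at ωB97M-V/def2-TZVP//B3LYP-D3(BJ)/def2-SVP in the gas phase. Enthalpy gives a barrier of 46.3 kcal/mol in enthalpy above the reactant at its lowest located minimum at ωB97M-V/def2-TZVP//B3LYP-D3(BJ)/def2-SVP in the gas phase. The free energy comes to a barrier of 47.0 kcal/mol in free energy (harmonic, 1 atm) above the reactant at its lowest located minimum at ωB97M-V/def2-TZVP//B3LYP-D3(BJ)/def2-SVP in the gas phase. A separate treatment of the low modes leads to a barrier of 47.1 kcal/mol in free energy (low modes after Grimme, 1 atm) above the reactant at its lowest located minimum at ωB97M-V/def2-TZVP//B3LYP-D3(BJ)/def2-SVP in the gas phase. The standard state of a free energy names the pressure or concentration at which each species is counted, and for dissolved species it is a fixed concentration. The two remaining values are a barrier of 47.0 kcal/mol in free energy (harmonic, 1 M) above the reactant at its lowest located minimum at ωB97M-V/def2-TZVP//B3LYP-D3(BJ)/def2-SVP in the gas phase and a barrier of 47.1 kcal/mol in free energy (low modes after Grimme, 1 M) above the reactant at its lowest located minimum at ωB97M-V/def2-TZVP//B3LYP-D3(BJ)/def2-SVP in the gas phase.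

What do other levels make of the same structures? With the saddle point and the minima on both sides kept as optimised at B3LYP-D3(BJ)/def2-SVP, the barrier in electronic energy above the reactant at its lowest located minimum in the gas phase comes to 47.6 kcal/mol at B3LYP-D3(BJ)/def2-SVP, 50.4 kcal/mol at B3LYP-D3(BJ)/6-31G(d), 48.2 kcal/mol at B3LYP-D3(BJ)/def2-TZVP, 47.5 kcal/mol at PBE0-D3(BJ)/def2-TZVP and 51.4 kcal/mol at ωB97M-V/def2-TZVP. Set against B3LYP-D3(BJ)/def2-SVP, B3LYP-D3(BJ)/6-31G(d)//B3LYP-D3(BJ)/def2-SVP raises the barrier, counted from the reactant at its lowest located minimum, by 2.8 kcal/mol, both in electronic energy in the gas phase. Set against B3LYP-D3(BJ)/def2-SVP, B3LYP-D3(BJ)/def2-TZVP//B3LYP-D3(BJ)/def2-SVP moves the barrier, counted from the reactant at its lowest located minimum, by 0.6 kcal/mol, which counts as about the same, both in electronic energy in the gas phase. Set against B3LYP-D3(BJ)/def2-SVP, PBE0-D3(BJ)/def2-TZVP//B3LYP-D3(BJ)/def2-SVP moves the barrier, counted from the reactant at its lowest located minimum, by 0.1 kcal/mol, which counts as about the same, both in electronic energy in the gas phase.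

Does a surrounding continuum move the barrier? Going from the gas phase to a conductor-like polarizable continuum model of acetonitrile at B3LYP-D3(BJ)/def2-SVP, in electronic energy, moves the barrier, counted from the reactant at its lowest located minimum, by 0.4 kcal/mol, which counts as about the same. Going from the gas phase to the SMD (solvation model based on density) continuum model of acetonitrile at B3LYP-D3(BJ)/def2-SVP, in electronic energy, moves the barrier, counted from the reactant at its lowest located minimum, by 0.3 kcal/mol, which counts as about the same. Going from the gas phase to a conductor-like polarizable continuum model of toluene at B3LYP-D3(BJ)/def2-SVP, in electronic energy, moves the barrier, counted from the reactant at its lowest located minimum, by 0.2 kcal/mol, which counts as about the same. Going from the gas phase to the SMD (solvation model based on density) continuum model of toluene at B3LYP-D3(BJ)/def2-SVP, in electronic energy, moves the barrier, counted from the reactant at its lowest located minimum, by 0.0 kcal/mol, which counts as about the same.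

Where does the step lead? The path ends with a -2.0 kcal/mol reaction energy in electronic energy between the minima at the two ends of the path at ωB97M-V/def2-TZVP//B3LYP-D3(BJ)/def2-SVP in the gas phase. The same path also yields a -5.0 kcal/mol reaction energy in electronic energy between the minima at the two ends of the path at B3LYP-D3(BJ)/def2-SVP in the gas phase. The last figure is a -0.7 kcal/mol reaction energy in electronic energy between the separate, relaxed molecules of the two sides at ωB97M-V/def2-TZVP//B3LYP-D3(BJ)/def2-SVP in the gas phase. The blind forecast of -4.0 kcal/mol for the reaction energy in electronic energy between the separate, relaxed molecules of the two sides at ωB97M-V/def2-TZVP//B3LYP-D3(BJ)/def2-SVP in the gas phase was 3.3 kcal/mol too low.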